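The forecaster could see the drawn structures, the bonds that change, and the level and medium that were asked about. It could see no energy, no length and no bond order. The reactant is `CCC(C)(N)N=O`, with labels `C[C:7](N)([N:8]=O)[CH2:1][CH3:3]`. C7 bears a methyl group, an amino group, the nitroso nitrogen N8 and the methylene carbon C1, and C1 bears the methyl carbon C3. The products are `C=C(C)N` and `CN=O`.

What has to happen can be read off these drawings. C3-N8 forms. C1-C3 breaks, and C7-N8 breaks. C7-C1 rises to a double bond. The reacting atoms C3, C1, C7 and N8 form a ring of four atoms at the transition state.

How high would such a climb be? The forecaster reasoned that a saturated methyl group moving inside so tight a ring has no good orbital pathway. It thought that the nitroso nitrogen could take up the new bond and that the amino group on C7 would help the forming double bond. The forecaster argued that two single bonds would have to be given up at once, and that the payback from the new bonds would arrive only towards the end, so the barrier should be very high.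

Where would the methyl group sit at the top? The forecaster pictured it about midway between its two partners. It expected the new bond to nitrogen to be still long and the old bond from C7 to nitrogen to be stretched beyond a normal single bond. The forecaster judged that all changes would be under way while the new bonds would be only partly made, so it expected a central transition state.

Now the geometry of the optimised saddle point, which has a single imaginary frequency of 583i cm-1. The methyl carbon and the nitrogen stand at a C3-N8 distance of 2.08 Å at the transition state, on the way to a C3-N8 distance of 1.47 Å at the product end of the path. On this contact, the blind forecast of 2.05 Å for C3-N8 at the transition state came out 0.03 Å too short, which counts as a hit.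

The bond that releases the nitroso group starts from a C7-N8 distance of 1.54 Å at the reactant end of the path and reaches a C7-N8 distance of 1.93 Å at the transition state. The forecast of 1.95 Å for C7-N8 came out 0.02 Å too long, which counts as a hit.

The third bond of the ring goes from a C1-C3 distance of 1.53 Å at the reactant end of the path to a C1-C3 distance of 2.24 Å at the transition state.

How far have the bonds come? A convention is needed here: by bond order is meant the Wiberg bond order in the IAO basis, by charge the IAO charge, at B3LYP-D3(BJ)/def2-SVP. In the calculation, C3-N8 has made 44% of its change in bond order at the transition state, C1-C3 has made 62% of its change in bond order and C7-N8 has made 50% of its change in bond order. C7-C1 meanwhile shows a C7-C1 bond order of 1.24. Over the set, on average the three forming and breaking bonds stand at 52% of their change in bond order, and along the path the bonds change in one stage. As to the position of the saddle point, the blind forecast that the transition state would be central holds: the transition state is central.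

The energy remains. For what comes next, the level is ωB97M-V/def2-TZVP//B3LYP-D3(BJ)/def2-SVP in the gas phase and the energies are given in electronic energy, unless something else is named; a barrier is counted from the minimum at the reactant end of the path. The two ends of the path are separated by a reaction energy of 21.4 kcal/mol in electronic energy between the minima at the two ends of the path at ωB97M-V/def2-TZVP//B3LYP-D3(BJ)/def2-SVP in the gas phase. The calculation finds a 66.1 kcal/mol barrier in electronic energy above the minimum at the reactant end of the path at B3LYP-D3(BJ)/def2-SVP in the gas phase. The refined energy yields a 75.9 kcal/mol barrier in electronic energy above the minimum at the reactant end of the path at ωB97M-V/def2-TZVP//B3LYP-D3(BJ)/def2-SVP in the gas phase. Regarding that height, the blind forecast of 62.0 kcal/mol for the barrier in electronic energy above the minimum at the reactant end of the path at ωB97M-V/def2-TZVP//B3LYP-D3(BJ)/def2-SVP in the gas phase came out 13.9 kcal/mol too low.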